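The aryl azide `Clc1cccc([N:2]=[N+:8]=[N-:9])c1` carries a chlorine-bearing phenyl ring on N2, N8 stands in the middle of the azide chain, and N9 is the terminal nitrogen with no group on it. In the alkyne `c1coc([C:6]#[CH:4])c1`, C6 carries the furan ring and C4 is the terminal carbon, bearing hydrogen. Two bonds form on each path, and the paths differ in which azide end reaches which alkyne carbon. The substituted carbon at terminal nitrogen path, `Clc1cccc([N:2]=[N+:8]=[N-:9])c1.c1coc([C:6]#[CH:4])c1>>Clc1cccc(-[n:2]2[n:8][n:9][c:6](-c3ccco3)[cH:4]2)c1`, forms N2-C4 and N9-C6. Its product `Clc1cccc(-[n:2]2[cH:4][c:6](-c3ccco3)[n:9][n:8]2)c1` has C4 between the aryl-bearing N2 and the furan-bearing C6. The substituted carbon at substituted nitrogen path, `Clc1cccc([N:2]=[N+:8]=[N-:9])c1.c1coc([C:6]#[CH:4])c1>>Clc1cccc(-[n:2]2[n:8][n:9][cH:4][c:6]2-c2ccco2)c1`, forms N2-C6 and N9-C4. Its product `Clc1cccc(-n2nncc2-c2ccco2)c1` has the aryl group and the furan ring on neighbouring ring atoms. Each product is a triazole, a ring of five atoms.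

From the structures the forecaster expected the azide to be polarized, but mistook N9 for its nucleophilic end and N2 for its electrophilic end; in an azide the substituted nitrogen is the nucleophilic end and the terminal nitrogen the electrophilic one. The furan ring should raise the filled orbital of the alkyne and concentrate both the filled and the empty orbital on C4. The forecaster reasoned that the alkyne would donate into the azide; it reasoned, from its mistaken view of the azide's ends, that N2 would then seek C4, which would leave C6 to N9. A furan ring on C6 next to the aryl group on N2 should force the two rings toward each other and twist them out of conjugation. The forecaster expected that the substituted carbon at terminal nitrogen path would have the lower barrier. What follows is electronic energy at ωB97M-V/def2-TZVP on geometries from B3LYP-D3(BJ)/def2-SVP in the gas phase, with each barrier counted from the separated molecules, wherever nothing else is named. The blind forecast that the substituted carbon at terminal nitrogen path would have the lower barrier does not hold: the barrier in electronic energy above the separated molecules at ωB97M-V/def2-TZVP//B3LYP-D3(BJ)/def2-SVP in the gas phase on the substituted carbon at substituted nitrogen path, 18.4 kcal/mol, and that on the substituted carbon at terminal nitrogen path, 18.8 kcal/mol, are about the same.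

Stated as a gap, the barrier in electronic energy above the separated molecules at ωB97M-V/def2-TZVP//B3LYP-D3(BJ)/def2-SVP in the gas phase of the substituted carbon at terminal nitrogen path and that of the substituted carbon at substituted nitrogen path lie 0.4 kcal/mol apart, which counts as about the same. The substituted carbon at substituted nitrogen path and the substituted carbon at terminal nitrogen path lie too close to name a winner.

What do the two transition states look like? On the substituted carbon at terminal nitrogen path, the reacting atoms form a ring of five atoms at the transition state. Charges are IAO charges and bond orders are Wiberg bond orders in the IAO basis, at B3LYP-D3(BJ)/def2-SVP. Along this path, N2-C4 has covered 22% of the way to its product bond order at the transition state of the substituted carbon at terminal nitrogen path, and N9-C6 has covered 22% of the way to its product bond order. N2-C4 and N9-C6 are about equally far along at the transition state of the substituted carbon at terminal nitrogen path. Along the substituted carbon at substituted nitrogen path, N2-C6 has covered 17% of the way to its product bond order at the transition state of the substituted carbon at substituted nitrogen path, and N9-C4 has covered 27% of the way to its product bond order. The transition state is early in both paths.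

The charges on the atoms that are forming bonds set the two saddle points side by side. The substituted carbon at terminal nitrogen path has N2 with a charge of -0.17 e at the transition state of the substituted carbon at terminal nitrogen path, C4 with a charge of -0.17 e and C6 with a charge of -0.06 e. The substituted carbon at substituted nitrogen path has N2 with a charge of -0.19 e at the transition state of the substituted carbon at substituted nitrogen path, C6 with a charge of -0.01 e and C4 with a charge of -0.18 e. For the terminal azide nitrogen, the charge on N9 at the transition state of the substituted carbon at substituted nitrogen path, -0.14 e, and that at the transition state of the substituted carbon at terminal nitrogen path, -0.13 e, are about the same.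

Each path ends at its own triazole, and for these two products the reaction energy in electronic energy between the separate, relaxed molecules of the two sides at ωB97M-V/def2-TZVP//B3LYP-D3(BJ)/def2-SVP in the gas phase on the substituted carbon at terminal nitrogen path, -73.3 kcal/mol, is lower than that on the substituted carbon at substituted nitrogen path, -71.0 kcal/mol. A second pair of barriers comes from the geometry level itself: the barrier in electronic energy above the separated molecules at B3LYP-D3(BJ)/def2-SVP in the gas phase on the substituted carbon at substituted nitrogen path, 11.7 kcal/mol, is lower than that on the substituted carbon at terminal nitrogen path, 13.3 kcal/mol.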